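In `O=Cc1cccc([C:3]#[N+:5][S-:2])c1.CO[CH:7]=[CH2:9]>>CO[C@H:7]1[C:3](c2cccc(C=O)c2)=[N:5][S:2][CH2:9]1`, C3 carries a benzene ring with a formyl group in the meta position, and C7, on the other partner, carries a methoxy group. N5 stands next to C3, and S2 stands beyond N5. C9 stands next to C7, a methylene end with two hydrogens and no other substituent.

What do the formal charges look like as drawn? N5 bears a formal positive charge and S2 a formal negative charge, and the molecule as a whole is neutral. N5 is joined to C3 by a triple bond. In the product, no atom bears a formal charge.

Which atoms become joined? Each partner offers two ends: C3 and S2 on one, C7 and C9 on the other. In the product, C3 is bonded to C7 and S2 is bonded to C9, so two bonds form and a five-membered ring closes through C3, N5, S2, C9 and C7. The methoxy group therefore stands on the ring carbon next to C3, and the aryl group stands on C3 itself.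

What becomes of the multiple bonds already present? C3-N5, a triple bond in the reactant, is a double bond in the product. C7-C9 drops to a single bond. The nitrogen-sulfur link is single on both sides as drawn, and the formyl group stands unchanged in the product.

How does the neighbourhood of each reacting atom read on the two sides? C3 has two neighbours in the reactant and three in the product. C7 and C9 each gain a fourth neighbour, and C7 is a stereocentre in the product as drawn. S2 has one neighbour in the reactant and two in the product.

Both new bonds belong to the same step. How high is its saddle point?

Each number in a solvent rests on single points at the gas-phase geometries, in electronic energy at B3LYP-D3(BJ)/def2-SVP, and is set against the gas phase; the barrier is counted from the complex of the two partners; up to 0.5 kcal/mol counts as about the same.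

The calculation gives this step a barrier of 16.1 kcal/mol in the gas phase.

For acetonitrile, the conductor-like model raises the barrier by 1.3 kcal/mol; SMD raises it by 1.4 kcal/mol.

For toluene, the conductor-like model raises the barrier by 0.6 kcal/mol; SMD raises it by 0.8 kcal/mol.

In the conductor-like model the barrier comes out 0.7 kcal/mol higher in acetonitrile than in toluene.

By charge is meant the IAO charge.

The labelled atoms are S2, C3 and N5 of the one partner and C7 and C9 of the other, and at them C3-C7 and S2-C9 are new bonds, C3-N5 goes from a triple to a double bond as drawn, and C7-C9 drops to a single bond.

The labelled atoms bear about as much charge, whatever its sign, at the transition state as at the reactant end of the path.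

In every 100 steps computed alike whose labelled atoms bear about as much charge, signs aside, at the transition state, acetonitrile in the conductor-like model lowers the barrier in 46, raises it in 18 and leaves it about the same in 36: this step belongs to the 18 with the higher barrier; in SMD acetonitrile raises this step's barrier.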